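As drawn, the nitrone `[CH2:4]=[N+:6]([O-:3])CC(=O)OC` carries an unsubstituted methylene, C4, doubly bonded to N6, an oxide oxygen, O3, on the same nitrogen, and a methylene bearing a methyl ester as the remaining group on N6. The alkene `C/[CH:8]=[CH:1]/C=O` has a methyl group on C8 and a formyl group on C1. In the product `COC(=O)C[N:6]1[CH2:4][C@@H:1](C=O)[C@H:8](C)[O:3]1` a five-membered ring has closed: C4-C1 forms and O3-C8 forms, while C4-N6 drops to a single bond and C1-C8 drops to a single bond. The saddle point has the endo shape with the enal s-trans.

The forecaster reasoned that the dipole is small and open at its carbon end. It reasoned that the conjugated aldehyde makes the alkene a good partner for the nitrone. The methyl-bearing carbon was expected to make the approach of the oxygen costlier, so the climb should exceed that of the parent enal without the methyl group. The forecaster argued that two pi bonds are exchanged for two sigma bonds in a relaxed ring, so the product side should lie well below the reactants.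

A convention is needed at this point: what follows is electronic energy at ωB97M-V/def2-TZVP on geometries from B3LYP-D3(BJ)/def2-SVP in the gas phase wherever nothing else is named, with each barrier counted from the separated molecules. For this saddle point the calculation finds a barrier in electronic energy above the separated molecules at ωB97M-V/def2-TZVP//B3LYP-D3(BJ)/def2-SVP in the gas phase that comes to 7.5 kcal/mol. The blind forecast of 15.0 kcal/mol for the barrier in electronic energy above the separated molecules at ωB97M-V/def2-TZVP//B3LYP-D3(BJ)/def2-SVP in the gas phase came out 7.5 kcal/mol too high. On the energy of the ring closure as a whole, the blind forecast of -29.0 kcal/mol for the reaction energy in electronic energy between the separate, relaxed molecules of the two sides at ωB97M-V/def2-TZVP//B3LYP-D3(BJ)/def2-SVP in the gas phase came out 4.7 kcal/mol too high.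

The same saddle point can be quoted in other kinds of energy. To begin with the vibrational ground state, going from electronic energy to electronic energy with zero-point energy at B3LYP-D3(BJ)/def2-SVP in the gas phase raises the barrier, counted from the separated molecules, by 2.3 kcal/mol. The enthalpy of activation is the difference in enthalpy between the saddle point and the reactants, that is, the electronic difference with zero-point and thermal corrections added. Here going from electronic energy to enthalpy at B3LYP-D3(BJ)/def2-SVP in the gas phase raises the barrier, counted from the separated molecules, by 1.3 kcal/mol. The free energy of activation appears as a barrier in free energy (harmonic, 1 atm) above the separated molecules at ωB97M-V/def2-TZVP//B3LYP-D3(BJ)/def2-SVP in the gas phase that comes to 24.1 kcal/mol. With the low modes treated differently the result is a barrier in free energy (low modes after Grimme, 1 atm) above the separated molecules at ωB97M-V/def2-TZVP//B3LYP-D3(BJ)/def2-SVP in the gas phase that comes to 24.2 kcal/mol. Changing the standard state as well leaves a barrier in free energy (low modes after Grimme, 1 M) above the separated molecules at ωB97M-V/def2-TZVP//B3LYP-D3(BJ)/def2-SVP in the gas phase that comes to 22.3 kcal/mol.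

There remains the level of theory: keeping the structures of the saddle point and of the minima on both sides as B3LYP-D3(BJ)/def2-SVP gave them, the barrier in electronic energy above the separated molecules in the gas phase is 0.7 kcal/mol at B3LYP-D3(BJ)/def2-SVP, 7.8 kcal/mol at M06-2X/def2-TZVP, 9.7 kcal/mol at ωB97X-D/def2-TZVP and 7.5 kcal/mol at ωB97M-V/def2-TZVP. Against the geometry's own level, going from B3LYP-D3(BJ)/def2-SVP to M06-2X/def2-TZVP//B3LYP-D3(BJ)/def2-SVP, in electronic energy in the gas phase, raises the barrier, counted from the separated molecules, by 7.1 kcal/mol. Likewise, going from B3LYP-D3(BJ)/def2-SVP to ωB97X-D/def2-TZVP//B3LYP-D3(BJ)/def2-SVP, in electronic energy in the gas phase, raises the barrier, counted from the separated molecules, by 9.0 kcal/mol.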